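`C[Si](C)(C)[N:7]=[N+:4]=[N-:9].C/[CH:8]=[CH:6]/C#N>>C[Si](C)(C)[N:7]1[N:4]=[N:9][C@H:8](C)[C@H:6]1C#N`

`C[Si](C)(C)[N:7]=[N+:4]=[N-:9].C/[CH:6]=[CH:8]/C>>C[Si](C)(C)[N:7]1[N:4]=[N:9][C@H:8](C)[C@H:6]1C`

Read from left to right, both reactions drawn here are of one class: each is a 1,3-dipolar cycloaddition of an azide to an alkene.

The single change between the two structures is the group on C6: the cyano member carries a cyano group there, the methyl member a methyl group. One molecule in each reaction is trimethylsilyl azide, a chain of three nitrogen atoms in which N7 bears the silicon atom, N4 carries a formal positive charge and N9 a formal negative charge. The partner is an alkene with the double bond C6-C8, where C8 bears a methyl group in both members and the groups on the two carbon atoms stand trans to each other. In the methyl member, C6 and C8 therefore carry like groups. Two bonds form: N7-C6 joins the silicon-bearing nitrogen to the carbon with the varied group, and N9-C8 joins the terminal nitrogen to the carbon with the methyl group. No link between two atoms breaks as drawn; N7-N4 drops to a single bond, and C6-C8 drops to a single bond. The varied group thus sits directly on a reacting atom, an end of a new bond. Each product is a triazoline, a five-membered ring running N7, N4, N9, C8, C6, drawn with a double bond between N4 and N9.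

No lower barrier is named where the two lie within 1.0 kcal/mol; the barriers are given at B3LYP-D3(BJ)/def2-SVP, in the gas phase, all of them; no structure is optimised anew for the other kind of energy: geometries and harmonic frequencies are those of B3LYP-D3(BJ)/def2-SVP; for either member a barrier is the height above the separated molecules; a free energy here means 298.15 K and an ideal gas at 1 atm for every molecule; the free energy, unlike the electronic energy, counts that two separate molecules give up free motion to reach one saddle point. In electronic energy the barrier is 15.5 kcal/mol for the cyano member and 17.8 kcal/mol for the methyl member; the cyano member's is the lower by 2.3 kcal/mol. For the cyano member the barrier in free energy is 30.5 kcal/mol, for the methyl member it is 31.0 kcal/mol; at 0.5 kcal/mol apart the two are too close to call. The cyano member's barrier moves by +15.0 kcal/mol from electronic energy to free energy, the methyl member's by +13.2 kcal/mol; taken as the methyl member's barrier less the cyano member's, the gap is +2.3 kcal/mol in electronic energy and +0.5 kcal/mol in free energy, a move of 1.8 kcal/mol. Taking the counted pairs of the class together, 490 pairs of 505 reactions, barriers move by 13.8 kcal/mol in the median, gaps by 0.5 kcal/mol, each taken without its sign; in eight of ten pairs the gap moves by 1.0 kcal/mol at most; 278 of the pairs have a gap that is called in electronic energy: in free energy the order is kept in 222 of these, turned round in none and too close to call in 56; this pair is among those counted. Turning to a further pair of the class, the gap in electronic energy stands for the gap in free energy, give or take 1.0 kcal/mol in eight cases of ten; a barrier by itself moves by 13.8 kcal/mol in the median, at least twice as far as a gap (0.5 kcal/mol); the 1.0 kcal/mol comes from the spread of the gaps' moves and says nothing of the error of the harmonic treatment. With 1.8 kcal/mol, the move of this pair's gap lies beyond the allowance of 1.0 kcal/mol; and the order that is called in electronic energy cannot be called in free energy.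

How often such an estimate holds was counted on some computed cases of the class; for further cases it may hold less often.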